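`CC(=O)O[C:6]1=[C:5](C)[N:1](C)[C:10](=[O:4])[C:2]1=[O:3]`

What is the barrier of the step below, and which number does the word barrier stand for?

The reactant has a five-membered ring of N1, C10, C2, C6 and C5. N1 carries a methyl group, C5 carries another and C6 carries an acetoxy group. C10 and C2 are both carbonyl carbons, with O4 on C10 and O3 on C2, and C5 and C6 are joined by a double bond. The reaction as drawn is `CC(=O)O[C:6]1=[C:5](C)[N:1](C)[C:10](=[O:4])[C:2]1=[O:3]>>CC(=O)O[C:6](/[C:5](C)=[N:1]/C)=[C:2]=[O:3].[C-:10]#[O+:4]`. As drawn, from left to right, this step is a loss of carbon monoxide from a pyrrole-2,3-dione to an imidoylketene. C10 leaves the ring with O4, so N1-C10 and C10-C2 break. N1-C5 rises to a double bond, C6-C5 drops to a single bond and C2-C6 rises to a double bond.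

The forecaster pictured both bonds to C10 breaking in one concerted motion. It reasoned that the amide character of N1-C10 should make that bond strong and reluctant to break. The forecaster argued that the transition state would have to give up the delocalisation of the nitrogen lone pair before the imine and ketene conjugation was established. The forecaster concluded that this step would not be easy. For the reaction energy, the forecaster reasoned that two sigma bonds would be traded for one new pi bond and the strong triple bond of carbon monoxide. It thought that the conjugated product and the loss of repulsion between the two ring carbonyls should help. It concluded that the products would still lie above the reactant in electronic energy.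

For what follows, barriers are counted from the minimum at the reactant end of the path; unless something else is named they are given in electronic energy, in the gas phase, at ωB97M-V/def2-TZVP//B3LYP-D3(BJ)/def2-SVP. The calculation gives the step a 48.4 kcal/mol barrier in electronic energy above the minimum at the reactant end of the path at ωB97M-V/def2-TZVP//B3LYP-D3(BJ)/def2-SVP in the gas phase. The blind forecast of 38.0 kcal/mol for the barrier in electronic energy above the minimum at the reactant end of the path at ωB97M-V/def2-TZVP//B3LYP-D3(BJ)/def2-SVP in the gas phase lies 10.4 kcal/mol under the calculated value.

The same saddle point can be quoted in other kinds of energy. The first entry on that list is a 44.7 kcal/mol barrier in electronic energy with zero-point energy above the minimum at the reactant end of the path at ωB97M-V/def2-TZVP//B3LYP-D3(BJ)/def2-SVP in the gas phase. Next comes a 45.6 kcal/mol barrier in enthalpy above the minimum at the reactant end of the path at ωB97M-V/def2-TZVP//B3LYP-D3(BJ)/def2-SVP in the gas phase. The free energy of activation is the difference in Gibbs free energy between the transition state and the reactant minimum, the quantity that enters the rate constant of transition-state theory. The harmonic treatment yields a 42.6 kcal/mol barrier in free energy (harmonic, 1 atm) above the minimum at the reactant end of the path at ωB97M-V/def2-TZVP//B3LYP-D3(BJ)/def2-SVP in the gas phase. The treatment of low modes after Grimme yields a 43.4 kcal/mol barrier in free energy (low modes after Grimme, 1 atm) above the minimum at the reactant end of the path at ωB97M-V/def2-TZVP//B3LYP-D3(BJ)/def2-SVP in the gas phase. With the standard state changed, the two treatments yield a 42.6 kcal/mol barrier in free energy (harmonic, 1 M) above the minimum at the reactant end of the path at ωB97M-V/def2-TZVP//B3LYP-D3(BJ)/def2-SVP in the gas phase and a 43.4 kcal/mol barrier in free energy (low modes after Grimme, 1 M) above the minimum at the reactant end of the path at ωB97M-V/def2-TZVP//B3LYP-D3(BJ)/def2-SVP in the gas phase.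

The geometries can stay while the level of theory changes. With the saddle point and the minima on both sides kept as optimised at B3LYP-D3(BJ)/def2-SVP, the barrier in electronic energy above the minimum at the reactant end of the path in the gas phase comes to 51.3 kcal/mol at B3LYP-D3(BJ)/def2-SVP, 60.3 kcal/mol at PBE0-D3(BJ)/def2-SVP, 55.9 kcal/mol at PBE0-D3(BJ)/def2-TZVP, 52.3 kcal/mol at ωB97X-D/def2-TZVP and 48.4 kcal/mol at ωB97M-V/def2-TZVP. Each of these levels can also be held against the level of the geometries. In the first comparison, set against B3LYP-D3(BJ)/def2-SVP, PBE0-D3(BJ)/def2-SVP//B3LYP-D3(BJ)/def2-SVP raises the barrier, counted from the minimum at the reactant end of the path, by 9.0 kcal/mol, both in electronic energy in the gas phase. In the second, set against B3LYP-D3(BJ)/def2-SVP, PBE0-D3(BJ)/def2-TZVP//B3LYP-D3(BJ)/def2-SVP raises the barrier, counted from the minimum at the reactant end of the path, by 4.6 kcal/mol, both in electronic energy in the gas phase. In the third, set against B3LYP-D3(BJ)/def2-SVP, ωB97X-D/def2-TZVP//B3LYP-D3(BJ)/def2-SVP moves the barrier, counted from the minimum at the reactant end of the path, by 1.0 kcal/mol, which counts as about the same, both in electronic energy in the gas phase.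

The step leads to a 44.6 kcal/mol reaction energy in electronic energy between the minima at the two ends of the path at B3LYP-D3(BJ)/def2-SVP in the gas phase. It also shows a 36.9 kcal/mol reaction energy in electronic energy between the minima at the two ends of the path at ωB97M-V/def2-TZVP//B3LYP-D3(BJ)/def2-SVP in the gas phase. The blind forecast of 8.0 kcal/mol for the reaction energy in electronic energy between the minima at the two ends of the path at ωB97M-V/def2-TZVP//B3LYP-D3(BJ)/def2-SVP in the gas phase lies 28.9 kcal/mol under the calculated value.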